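Take the step as drawn and read it with me: `C[C:3]([CH3:8])=[C:10](C)[N-:5][N+:4]#[C:1]C(F)(F)F>>C[C:3](=[CH2:8])/[C:10](C)=[N:5]\[N:4]=[CH:1]\C(F)(F)F`. What sits on the two carbons that exchange a hydrogen? C1 carries a trifluoromethyl group, and C8 is a methyl carbon on C3, with H8 among its three hydrogens. A second methyl group stands on C3, and a third on C10. As drawn, from left to right, this step is a [1,6] shift of hydrogen from a methyl group, cis to the dipole on the far carbon of the vinyl group, to the nitrile carbon of an N-vinyl nitrile imine, giving an azine. This shift is one of two rival steps of this nitrile imine, and this calculation does not show it to beat the other, ring closure to a 4H-pyrazole.

What are you looking at on the left? The reactant `C[C:3]([CH3:8])=[C:10](C)[N-:5][N+:4]#[C:1]C(F)(F)F` has a formal negative charge on N5, a formal positive charge on N4, and a triple bond between N4 and C1. And on the right? The product `[CH2:8]=[C:3](C)/[C:10](C)=[N:5]\[N:4]=[CH:1]\C(F)(F)F` is a neutral molecule with two carbon-nitrogen double bonds and a carbon-carbon double bond at its far end. Which bond is new? The H8-C1 bond forms, and C1 becomes a carbon with one hydrogen. Which bond is gone? The H8-C8 bond breaks, and C8 becomes a methylene end. What happens to the rest of the drawing? C8-C3 rises to a double bond, C10-N5 rises to a double bond, and C3-C10 drops to a single bond. The triple bond at C1 is drawn as a double bond in the product, and neither formal charge remains.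

Both reaction energies are differences between the reactant and the product, each at its lowest located minimum, product side less reactant side; throughout this class one molecule becomes another; a single level serves throughout, B3LYP-D3(BJ)/def2-SVP in the gas phase, for geometries and harmonic frequencies too. This step's reaction energy is -21.7 kcal/mol in electronic energy and -21.6 kcal/mol with zero-point energy: a correction of +0.1 kcal/mol. Every vibration keeps some energy even at absolute zero, its zero-point energy, and the correction is the change of that energy; no molecule is gained or lost here, so the correction reflects stiffer or softer vibrations, not more or fewer of them. Over all 17,607 computed steps in which one molecule becomes another, whatever their class, none larger than 26 non-hydrogen atoms, the median of the corrections is 0.0 kcal/mol and four in five fall between -0.9 kcal/mol and +1.9 kcal/mol; without a class to go by, the rule by the count of molecules gives the estimate: the electronic reaction energy itself, with a margin of 1.9 kcal/mol. Counting this class alone, 99 steps give a median correction of +0.7 kcal/mol, four in five between +0.3 kcal/mol and +1.0 kcal/mol; this step lies under that range. To estimate the reaction energy with zero-point energy of a further step of this class, add 0.7 kcal/mol to its electronic reaction energy and allow a margin of 0.4 kcal/mol, and at least four in five of the counted corrections lie that near the median; a margin here is on the correction alone, not on the reaction energy's own accuracy; the class's margin, 0.4 kcal/mol, is more than half of its median correction's 0.7 kcal/mol: the class's rule tells the sign of the correction rather than its size. Worked on this step, the rule by the count of molecules keeps -21.7 kcal/mol; the calculation has -21.6 kcal/mol; the two lie 0.1 kcal/mol apart, inside the count's margin of 1.9 kcal/mol. The class's rule on this step: -21.7 kcal/mol plus 0.7 kcal/mol gives -21.0 kcal/mol, which lies 0.6 kcal/mol from the computed -21.6 kcal/mol, outside the class's margin of 0.4 kcal/mol; on this step the rule by the count of molecules is the closer of the two. This step's electronic reaction energy is better taken from ωB97M-V/def2-TZVP, which on the same geometries gives -29.4 kcal/mol.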